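A carbonyl group and a dimethoxyboryl group sit next to the reacting atoms in `O=C1CC[N+:1](=[CH2:7])[N-:4]1.COB(OC)[CH:9]=[CH2:5]>>COB(OC)[C@H:9]1[CH2:7][N:1]2CCC(=O)[N:4]2[CH2:5]1`.

The step drawn here, read from left to right, is a 1,3-dipolar cycloaddition of an azomethine imine to an alkene.

What is the first molecule? It is a ring of five atoms: the carbonyl carbon, two methylene carbons, N1 and N4. N1 carries the positive formal charge and a double bond to C7, a methylene carbon outside the ring. N4 carries the negative formal charge and is bonded to the carbonyl carbon.

What is the second molecule? It is an alkene with two different ends. C9 bears the dimethoxyboryl group and one hydrogen, and C5 is a methylene end.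

Which bonds change? C7-C9 forms, and N4-C5 forms. C7-N1 drops to a single bond, and C9-C5 drops to a single bond. As drawn, N1 and N4 carry no formal charge in the product.

What does the product look like? C9, C7, N1, N4 and C5 make a new ring of five atoms, which shares both nitrogen atoms with the original ring. C9 is a stereocentre, holding the dimethoxyboryl group, one hydrogen, C7 and C5.

Each barrier stands above the separated molecules; the level is B3LYP-D3(BJ)/def2-SVP throughout, and the kind of energy is electronic; a solvent model enters by single points alone, on the geometries optimised in the gas phase. The transition state computed for this step is the exo one.

This step's barrier stands at 2.2 kcal/mol in the gas phase and at 7.2 kcal/mol in a conductor-like polarizable continuum model of acetonitrile, and the shift is +5.0 kcal/mol.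

Across the 221 steps counted in this class, a median shift of +3.0 kcal/mol is found, and a span of +1.4 kcal/mol to +5.1 kcal/mol for eight of ten; this step, itself counted, lies within that span.

Should a further step of the class come up, the estimate of the barrier in the conductor-like model of acetonitrile is the value in the gas phase plus 3.0 kcal/mol, plus or minus 2.1 kcal/mol, the span's greatest distance from the median; such a margin leaves the continuum model's own error aside; the margin of this class is larger than half of its median shift (2.1 kcal/mol against 3.0 kcal/mol): in eight of ten counted steps the barrier shifts the same way, by +1.4 kcal/mol at one end and +5.1 kcal/mol at the other.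

On the present step 2.2 kcal/mol plus 3.0 kcal/mol comes out at 5.2 kcal/mol; computed in the conductor-like model of acetonitrile, the barrier is 7.2 kcal/mol, so that 2.0 kcal/mol lies between the two, inside the margin; with nothing added the gap would be 5.0 kcal/mol.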